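`[CH2:6]=[NH+:8][CH2-:9].C[C:1](C)=[CH:2]C(F)(F)F`

Five atoms make up the ring in which the bonds change: C6, N8 and C9 from one partner, C1 and C2 from the other. The reaction as drawn is `[CH2:6]=[NH+:8][CH2-:9].C[C:1](C)=[CH:2]C(F)(F)F>>C[C:1]1(C)[CH2:6][NH:8][CH2:9][C@@H:2]1C(F)(F)F`. What kind of step joins these atoms? The step drawn here, read from left to right, is a 1,3-dipolar cycloaddition of an azomethine ylide to an alkene.

One partner, `[CH2:6]=[NH+:8][CH2-:9]`, is a chain of three heavy atoms. C6 is a methylene carbon joined to N8 by a double bond, N8 carries a hydrogen and the positive charge, and C9 is a methylene carbon with the negative charge, joined to N8 by a single bond. The other partner, `C[C:1](C)=[CH:2]C(F)(F)F`, has a double bond between C1 and C2. C1 bears two methyl groups, and C2 bears a hydrogen and the trifluoromethyl group.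

The drawn product, `C[C:1]1(C)[CH2:6][NH:8][CH2:9][C@@H:2]1C(F)(F)F`, tells which bonds must change. C6-C1 forms and C9-C2 forms, and these two new bonds close a five-membered ring. C6-N8 drops to a single bond, and C1-C2 drops to a single bond. N8 carries no formal charge in the ring, and neither does C9. C1 keeps both methyl groups, C2 keeps the trifluoromethyl group, and C2 is now a stereocentre. The path in the calculation passes through the exo transition state, with the trifluoromethyl group as the reference. The path runs in one stage.

Energies and bond orders enter from here on. What follows is electronic energy at B3LYP-D3(BJ)/def2-SVP in the gas phase wherever nothing else is named, with each barrier counted from the complex of the two partners. By bond order is meant the Wiberg bond order in the IAO basis.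

The atoms to watch on the path are the two pairs that the new bonds join, C6 with C1 and C9 with C2. At 25% of the stretch of the path in which the bonds change the electronic energy at B3LYP-D3(BJ)/def2-SVP in the gas phase is 2.1 kcal/mol above the complex of the two partners, with C6-C1 at 2.50 Å (bond order 0.20), C9-C2 at 2.67 Å (0.16).

Where on the path does the transition state lie? The transition state comes at 29% of the stretch of the path in which the bonds change.

How high is the barrier at that transition state? The calculation gives a barrier in electronic energy above the complex of the two partners at B3LYP-D3(BJ)/def2-SVP in the gas phase that comes to 2.1 kcal/mol. Beside it stands a barrier in electronic energy above the complex of the two partners at ωB97M-V/def2-TZVP//B3LYP-D3(BJ)/def2-SVP in the gas phase that comes to 3.4 kcal/mol.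

How far have the two forming bonds come at the transition state? The two forming bonds have made 20% of their change in bond order at the transition state, on average: by that measure (under 40% early, over 60% late) it is early; where it lies on the way, in per cent of the stretch, is another measure.

Now C6-C1 and C9-C2 are the bonds to read. At 48% of the stretch of the path in which the bonds change the electronic energy at B3LYP-D3(BJ)/def2-SVP in the gas phase is 1.1 kcal/mol below the complex of the two partners, with C6-C1 at 2.17 Å (bond order 0.48), C9-C2 at 2.44 Å (0.39). The point at 48% of that stretch is not the path's end: its energy stands 58.0 kcal/mol above the minimum at the product end of the path. For the step as drawn, the calculation finds a reaction energy of -59.1 kcal/mol in electronic energy between the minima at the two ends of the path at B3LYP-D3(BJ)/def2-SVP in the gas phase. For steps of this kind the more reliable ωB97M-V/def2-TZVP puts the reaction energy about 9 kcal/mol lower than B3LYP-D3(BJ)/def2-SVP does, which would make it about -68 kcal/mol for this step.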